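What do the drawn structures show before any energy is asked for? The reactant `C1OC[C@@H:8]2[C@H]1[NH:9]2` holds two fused rings: one with five members that contains an oxygen atom, and one with three members that contains the nitrogen N9. C8 is one of the two carbon atoms shared by both rings. It carries the hydrogen H8, it is bonded directly to N9, and its other neighbours are a methylene group of the oxygen-containing ring and the second shared carbon. N9 carries a hydrogen of its own. In the product `C1OC[C-:8]2[C@H]1[NH2+:9]2` the skeleton of heavy atoms is drawn as it was, yet H8 has changed its place. C8-H8 breaks, N9-H8 forms. C8 is then drawn with a negative formal charge and N9, now bearing two hydrogens, with a positive one. The whole step reads `C1OC[C@@H:8]2[C@H]1[NH:9]2>>C1OC[C-:8]2[C@H]1[NH2+:9]2`.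

What does the hydrogen have to pass through? C8 and N9 are direct neighbours, so at the saddle point the reacting atoms C8, H8 and N9 form a ring of three atoms. The geometries of this saddle point and of the minima on both sides of it were optimised at B3LYP-D3(BJ)/def2-SVP, and every other level named below is a single point on them.

How high is the climb, and by how much does the answer depend on the level that is asked? A convention has to be fixed before any number can be read: energies are given in electronic energy at B3LYP-D3(BJ)/def2-SVP in the gas phase, unless something else is named, and a barrier is counted from the minimum at the reactant end of the path.

The sceptic's opening question concerns the dispersion term. What does it contribute here? The calculation gives a plain answer: at B3LYP-D3(BJ)/def2-SVP, in electronic energy, the D3(BJ) dispersion term moves the barrier, counted from the minimum at the reactant end of the path, by 0.2 kcal/mol, which counts as about the same.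

What happens next when the geometry's own level is exchanged for another one? For the first of the two remaining levels, set against B3LYP-D3(BJ)/def2-SVP, M06-2X/def2-TZVP//B3LYP-D3(BJ)/def2-SVP raises the barrier, counted from the minimum at the reactant end of the path, by 1.1 kcal/mol, both in electronic energy in the gas phase. And for the second? There, set against B3LYP-D3(BJ)/def2-SVP, ωB97M-V/def2-TZVP//B3LYP-D3(BJ)/def2-SVP lowers the barrier, counted from the minimum at the reactant end of the path, by 1.2 kcal/mol, both in electronic energy in the gas phase.

With the shifts known, what are the barriers themselves? According to the calculation, on the geometries optimised at B3LYP-D3(BJ)/def2-SVP, the saddle point's and those of the minima on both sides, the barrier in electronic energy above the minimum at the reactant end of the path in the gas phase comes to 63.7 kcal/mol at B3LYP-D3(BJ)/def2-SVP, 63.9 kcal/mol at B3LYP/def2-SVP, 64.9 kcal/mol at M06-2X/def2-TZVP and 62.5 kcal/mol at ωB97M-V/def2-TZVP.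

One question is still open: where does the product end of the path lie relative to the reactant end? The calculation gives a 48.3 kcal/mol reaction energy in electronic energy between the minima at the two ends of the path at B3LYP-D3(BJ)/def2-SVP in the gas phase. Leaving out the dispersion term, it gives a 48.6 kcal/mol reaction energy in electronic energy between the minima at the two ends of the path at B3LYP/def2-SVP//B3LYP-D3(BJ)/def2-SVP in the gas phase. Next comes a 47.3 kcal/mol reaction energy in electronic energy between the minima at the two ends of the path at M06-2X/def2-TZVP//B3LYP-D3(BJ)/def2-SVP in the gas phase. The series closes with a 45.9 kcal/mol reaction energy in electronic energy between the minima at the two ends of the path at ωB97M-V/def2-TZVP//B3LYP-D3(BJ)/def2-SVP in the gas phase.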